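A: The forecaster could see the drawn structures and the bonds that change, and it could see no number of the calculation.

B: Show me the step.

A: Here it is: `FC(c1cc(ccc1Cl)[C@H]1C([C:3](=O)[O-:1])=C(C)CC(C)=C1C(=O)OC)(F)F.C[CH2:7][Br:6]>>c1c(C(F)(F)F)c(ccc1[C@@H]1C(C(OC)=O)=C(C)CC(C)=C1[C:3](=O)[O:1][CH2:7]C)Cl.[Br-:6]`. The step is a displacement of halide from an alkyl halide by a carboxylate.

B: Which atoms take part?

A: O1 sits on C3 of the substrate as a carboxylate oxygen. C7 is the methylene carbon of the bromoethane, with Br6 on it. O1-C7 forms and C7-Br6 breaks. In the product O1 carries the ethyl group as an ester.

B: How did the forecaster reason toward a barrier?

A: The forecaster reasoned that the anion and the bromoethane would attract each other strongly. It reasoned that the electronic energy of the transition state should lie close to that of the separated partners. The forecaster argued that the carboxylate should be a weak nucleophile since its charge would be shared over two oxygens. The methyl group on C7 should add a further cost. Joining two species into one should cost translational and rotational entropy, and the forecaster judged that cost and the methyl group to be the origin of the barrier.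

B: And the shape of the transition state?

A: It pictured a loose transition state between early and balanced. It expected O1-C7 to be long there and C7-Br6 to be clearly stretched.

B: Now the calculation.

A: Both geometries and energies were computed with OrbMol v2 (a neural network potential). Gas-phase free energy (low modes after Grimme, 1 atm and 298 K) is meant, measured from the separate molecules, except where stated.

B: What do the two sides give?

A: The step has a -3.3 kcal/mol reaction energy, between the separated, relaxed molecules of the two sides.

B: How high is the climb?

A: The step comes out with a barrier of 16.2 kcal/mol. The blind guess of 14.0 kcal/mol for the barrier came out 2.2 kcal/mol too low. The path was followed from one initial conformer.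

B: What do the partners and bonds look like at the transition state?

A: GFN2-xTB gave charges and Wiberg bond orders. The substrate has given up charge at the saddle point, and the bromoethane has taken up charge at the saddle point. The calculation shows an O1-C7 bond order of 0.30 in the transition state, a C7-Br6 bond order of 0.53 and a C3-O1 bond order of 1.40.

B: Then the lengths, with the breaking bond taken up here.

A: Computed values are C7-Br6 at 1.98 Å at the reactant end and C7-Br6 at 2.47 Å in the transition structure. The guess of 2.36 Å for C7-Br6 turned out 0.11 Å too short.

B: And the forming bond?

A: The optimised structures have an O1-C7 separation of 1.47 Å at the end of the path and O1-C7 at 2.06 Å at the transition state. The guess of 2.03 Å for O1-C7 came out 0.03 Å too short. The potential imitates ωB97M-V with def2-TZVPD.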